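As drawn, `N#CC[S@:9]([CH2:8][CH:2]=[CH2:3])=[O:6]>>N#CC[S:9][O:6][CH2:3][CH:2]=[CH2:8]` places three groups on sulfur S9: the oxygen O6, a cyanomethyl group and an allyl chain attached through C8. C2 is the central carbon of that chain, and its terminal carbon C3 bears no substituent. The step drawn here, read from left to right, is a [2,3]-sigmatropic rearrangement of an allylic sulfoxide or selenoxide (the Mislow-Evans type). In the drawing, C3-O6 forms and C8-S9 breaks; C2-C8 rises to a double bond, while C3-C2 and S9-O6 drop to single bonds. Five atoms, S9, O6, C3, C2 and C8, make up the ring of the transition state.

From the structures one would expect a cyclic shift in which the allyl unit slides as one piece. No strong charges should build up, and no bond should be severed before the new one is partly formed. The forecaster reasoned that the cyanomethyl group would weaken the sulfur-oxygen bond a little and make the oxygen less nucleophilic, and that the two effects would roughly cancel for the barrier. The bare allyl ends should tilt the balance neither way. The forecaster argued that the carbon-oxygen bond would be stronger than the carbon-sulfur bond it replaces, but that the lost sulfur-oxygen double-bond character would outweigh this. The product should therefore lie above the reactant, and the electron-poor substituent should keep that climb in check.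

The setting, unless another is named: electronic energy, ωB97M-V/def2-TZVP//B3LYP-D3(BJ)/def2-SVP, the gas phase, with a barrier measured from the reactant at its lowest located minimum. The saddle point stands at a barrier of 27.1 kcal/mol above the reactant at its lowest located minimum, in electronic energy at ωB97M-V/def2-TZVP//B3LYP-D3(BJ)/def2-SVP in the gas phase. The blind forecast of 24.0 kcal/mol for the barrier in electronic energy above the reactant at its lowest located minimum at ωB97M-V/def2-TZVP//B3LYP-D3(BJ)/def2-SVP in the gas phase proved 3.1 kcal/mol too low.

The same saddle point can be quoted in other kinds of energy. Zero-point energy gives a barrier of 26.4 kcal/mol above the reactant at its lowest located minimum, in electronic energy with zero-point energy at ωB97M-V/def2-TZVP//B3LYP-D3(BJ)/def2-SVP in the gas phase. The enthalpy of activation is the difference in heat content between the saddle point and the reactant: electronic energy plus zero-point and thermal energy, at constant pressure. The calculation places it as a barrier of 26.0 kcal/mol above the reactant at its lowest located minimum, in enthalpy at ωB97M-V/def2-TZVP//B3LYP-D3(BJ)/def2-SVP in the gas phase. Free energy comes to a barrier of 26.8 kcal/mol above the reactant at its lowest located minimum, in free energy (harmonic, 1 atm) at ωB97M-V/def2-TZVP//B3LYP-D3(BJ)/def2-SVP in the gas phase. With the low modes treated after Grimme, the step shows a barrier of 26.8 kcal/mol above the reactant at its lowest located minimum, in free energy (low modes after Grimme, 1 atm) at ωB97M-V/def2-TZVP//B3LYP-D3(BJ)/def2-SVP in the gas phase. For the standard state, the step has a barrier of 26.8 kcal/mol above the reactant at its lowest located minimum, in free energy (harmonic, 1 M) at ωB97M-V/def2-TZVP//B3LYP-D3(BJ)/def2-SVP in the gas phase and a barrier of 26.8 kcal/mol above the reactant at its lowest located minimum, in free energy (low modes after Grimme, 1 M) at ωB97M-V/def2-TZVP//B3LYP-D3(BJ)/def2-SVP in the gas phase.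

Where does the count begin? The path itself offers a further starting point. From there the climb is a barrier of 25.9 kcal/mol above the minimum at the reactant end of the path, in electronic energy at ωB97M-V/def2-TZVP//B3LYP-D3(BJ)/def2-SVP in the gas phase.

Now the destination of the step. The path ends on a 1.6 kcal/mol reaction energy between the minima at the two ends of the path, in electronic energy at ωB97M-V/def2-TZVP//B3LYP-D3(BJ)/def2-SVP in the gas phase. The calculation adds a -7.8 kcal/mol reaction energy between the minima at the two ends of the path, in electronic energy at B3LYP-D3(BJ)/def2-SVP in the gas phase. The step also carries a 2.7 kcal/mol reaction energy between the reactant and the product, each at its lowest located minimum, in electronic energy at ωB97M-V/def2-TZVP//B3LYP-D3(BJ)/def2-SVP in the gas phase. The blind forecast of 7.0 kcal/mol for the reaction energy in electronic energy between the reactant and the product, each at its lowest located minimum at ωB97M-V/def2-TZVP//B3LYP-D3(BJ)/def2-SVP in the gas phase proved 4.3 kcal/mol too high.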